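The cyclobutyl member: `C1CC([S@:1]([S:7][CH3:8])=[O:6])C1>>[CH2:8]=[S:7].C1CC([S:1][OH:6])C1`

The 4-bromophenyl member: `Brc1ccc([S@:1]([S:7][CH3:8])=[O:6])cc1>>[CH2:8]=[S:7].Brc1ccc([S:1][OH:6])cc1`

The two reactions shown share their class: either one, taken from left to right as drawn, is a syn elimination of a thiosulfinate over five centres, giving a thiocarbonyl compound and a sulfenic acid.

The same thiosulfinate unit stands on the left-hand side of both reactions: S1 carries the double-bonded O6 and is joined to S7, and S7 carries the methyl carbon C8, one of whose hydrogens is named H8. The left-hand side of each reaction is this one molecule; the right-hand side is two molecules. One of them is identical in both members, the thiocarbonyl compound in which C8 and S7 are doubly bonded. The other is a sulfenic acid, with S1 bonded to O6 and O6 to the former H8. The bond changes are common to both members. The H8-O6 bond forms, the H8-C8 bond breaks and the S7-S1 bond breaks. The C8-S7 bond rises to a double bond. Between S1 and O6 the drawing shows a double bond on the left-hand side and a single bond on the right-hand side. The one group that differs is the substituent on S1: in the cyclobutyl member a cyclobutyl ring, joined through one of its four ring carbons, and in the 4-bromophenyl member a 4-bromophenyl ring, joined through the ring carbon opposite the bromine. On both sides of each reaction this group is bonded directly to S1, an atom whose bonds change.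

Either member's reaction energy is a difference between the separate, relaxed molecules of the two sides: right-hand side less left-hand side; a difference of 1.0 kcal/mol or less is too close to call; above that, the lower reaction energy is the more negative or less positive one; the four numbers rest on the structures optimised at B3LYP-D3(BJ)/def2-SVP, on which the harmonic frequencies are computed at the same level; only the kind of energy changes; level and medium stay B3LYP-D3(BJ)/def2-SVP and the gas phase; the conditions behind a free energy are an ideal gas at 1 atm for each molecule, and 298.15 K; one molecule ends as two in both reactions: translation and rotation are gained at the cost of vibration, a gain of entropy that the free energy counts and the electronic energy does not.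

The cyclobutyl member has a reaction energy of 22.5 kcal/mol in electronic energy, the 4-bromophenyl member one of 20.7 kcal/mol; the difference comes to 1.8 kcal/mol, and the lower value belongs to the 4-bromophenyl member.

The cyclobutyl member's reaction energy in free energy amounts to 8.6 kcal/mol, the 4-bromophenyl member's to 7.0 kcal/mol; the 4-bromophenyl member's reaction energy is the lower of the two, by 1.6 kcal/mol.

Subtracting the cyclobutyl member's reaction energy from the 4-bromophenyl member's gives the energy of a formal exchange: the 4-bromophenyl member's reaction forwards, the cyclobutyl member's backwards.

On going from electronic energy to free energy the reaction energy of the cyclobutyl member shifts by -13.9 kcal/mol, the one of the 4-bromophenyl member by -13.7 kcal/mol; the difference between the two changes by 0.2 kcal/mol, from -1.8 kcal/mol to -1.6 kcal/mol.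

From 64 reactions of this class 82 pairs were formed and counted: 0.3 kcal/mol is the median size of a difference's change, 13.8 kcal/mol that of a reaction energy's shift; in eight pairs out of ten the change is 0.7 kcal/mol or less; of 65 pairs with a lower member in electronic energy, that member is still the lower in free energy in 63, the other one in none, and the call is too close in 2; this pair is one of the pairs counted for the class.

If a pair is a new one of this class, no correction is applied: the difference in electronic energy is taken over in free energy, and eight times out of ten that misses by 0.7 kcal/mol or less; of the 65 ranked pairs the ranking survives in 63; a difference changes by 0.3 kcal/mol in the median, a reaction energy on its own shifts by 13.8 kcal/mol: at least twice as much; agreement between the two settings is counted; the accuracy of the harmonic treatment is a separate matter.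

For this pair the rule is off by 0.2 kcal/mol, a miss within the 0.7 kcal/mol that covers eight pairs in ten; the 4-bromophenyl member stays the lower member, in electronic energy and in free energy.

How often such an estimate holds was counted on some computed cases of the class; for further cases it may hold less often.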